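`O=c1o[cH:5][cH:6][cH:8][c:4]1F.c1ccc([C:3]#[CH:7])nc1`

How far along its path does the saddle point of this reaction lie, and does that go with other reactions of its kind?

Start with the bonds to be made, C4-C7 and C5-C3, and read them off the reaction as drawn: `O=c1o[cH:5][cH:6][cH:8][c:4]1F.c1ccc([C:3]#[CH:7])nc1>>O=C1O[C@H:5]2[CH:6]=[CH:8][C@:4]1(F)[CH:7]=[C:3]2c1ccccn1`.

As drawn, from left to right, this step is a Diels-Alder reaction of a 2-pyrone with an alkyne.

Now take the molecules one at a time. The pyrone is a six-membered ring of five carbons and one oxygen. One of those carbons carries a doubly bonded oxygen and stands beside the ring oxygen, so the ring holds an ester group. The other four ring carbons make a chain, and the labels show how it runs: `O=c1o[cH:5][cH:6][cH:8][c:4]1F`. Going along it, you meet C5, C6, C8 and C4. C5 is bonded to the ring oxygen and carries a hydrogen. C6 and C8 each carry a hydrogen. C4 carries the fluorine and is bonded to the carbonyl carbon. Written with localised bonds, this ring has double bonds at C6-C5 and C4-C8, and a single bond at C8-C6.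

The alkyne is `c1ccc([C:3]#[CH:7])nc1`. Its triple bond is C7-C3. C7 is the end carbon and carries a hydrogen. C3 carries the pyridine ring, bonded through the ring carbon next to the ring nitrogen.

So the pairing is this: C7, with its hydrogen, joins the fluorine-bearing C4, and C3, with its pyridine ring, joins C5, which bears the ring oxygen. As drawn, no bond breaks in this step. Beyond the two new bonds, the changes are changes of bond order. C4-C8 drops to a single bond, and C6-C5 drops to a single bond. C8-C6 rises to a double bond. C7-C3 goes from a triple bond to a double bond.

The product is `O=C1O[C@H:5]2[CH:6]=[CH:8][C@:4]1(F)[CH:7]=[C:3]2c1ccccn1`. C4 and C5 are now its two bridgeheads, joined by three bridges of two atoms each: the carbonyl carbon with the ring oxygen, then C6 with C8, then C7 with C3. C4 has single bonds to the fluorine, the carbonyl carbon, C8 and C7. C5 has single bonds to the ring oxygen, a hydrogen, C6 and C3.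

A bond's progress is the share made of its change in Wiberg bond order from end to end of the path; the energies, electronic, in the gas phase, at B3LYP-D3(BJ)/def2-SVP, count from the complex of the two partners.

The step has a barrier of 21.2 kcal/mol and a reaction energy of -34.9 kcal/mol.

At the saddle point C4-C7 measures 2.24 Å (bond order 0.30) and C5-C3 measures 2.20 Å (bond order 0.33).

The 234 steps of its class, computed alike, have a median of 33% for how far the two forming bonds have come at the saddle point, and eight of ten lie between 31% and 35%; here it is 32% on the mean: this step lies at the lower edge of that span, within a point of its end.

Up to a reaction energy of -32.0 kcal/mol, their median, these steps make up the more downhill half, with saddle points at a median of 32%; the other half at 34%: in this class the bonds have come less far at the saddle points of the more downhill steps; this step is of the more downhill half.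

Taken class by class, 159 classes computed alike: the classes' saddle points lie at a median of 26% in the third with the most downhill median reaction energies (-108.0 kcal/mol to -34.6 kcal/mol), 39% in the middle third, 51% in the third at the uphill end (-9.5 kcal/mol to +38.3 kcal/mol); this step's class, at -32.0 kcal/mol, belongs to the middle third; for related steps textbooks know this direction, the more downhill the earlier the saddle point, as the Hammond postulate.

Eight of ten or more of the steps of this step's class keep within 2 points of its median; allow for as much on a next step of the class; less far the more downhill that next step is.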